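`Cl[C:7]#[N+:6][O-:3].CC(=O)[C:2]1=[CH:1]CCCC1`

What becomes of the barrier when C2, the ring carbon that takes up the new carbon-carbon bond, carries an acetyl group in one reaction and an acetoxy group in the other? The acetyl member runs as `Cl[C:7]#[N+:6][O-:3].CC(=O)[C:2]1=[CH:1]CCCC1>>CC(=O)[C@:2]12CCCC[C@H:1]1[O:3][N:6]=[C:7]2Cl`. In the acetoxy member the same partner `[O-:3][N+:6]#[C:7]Cl` meets `CC(=O)O[C:2]1=[CH:1]CCCC1`. Each alkene partner is a six-membered carbocycle with its double bond between C1 and C2. C7-C2 and O3-C1 are the two bonds that form, C2-C1 drops to a single bond, C7-N6 drops from a triple to a double bond, and the reacting atoms close a ring of five atoms.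

The varied group stands directly on C2, an atom that gains a bond. In the acetyl member a carbonyl carbon is attached to C2, and in the acetoxy member an oxygen takes that place. C1 carries neither group and is the neighbour of C2. How high is the barrier in each member? Does the change stay at C2, or does it reach C1 as well?

Unless something else is named, an energy here is an electronic energy at ωB97M-V/def2-TZVP on geometries from B3LYP-D3(BJ)/def2-SVP in the gas phase, and a barrier is counted from the separated molecules. In the calculation, from the acetoxy member to the acetyl member the barrier in electronic energy above the separated molecules at ωB97M-V/def2-TZVP//B3LYP-D3(BJ)/def2-SVP in the gas phase goes down by 4.2 kcal/mol, from 12.5 kcal/mol to 8.3 kcal/mol.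

Now the transition states. Charges are IAO charges and bond orders are Wiberg bond orders in the IAO basis, at B3LYP-D3(BJ)/def2-SVP. Here the transition state is early in both members. The bond to examine at the substituted atom is C7-C2, and the comparison there takes in the atoms of the other partner as well: the two members are about the same in the C7-C2 distance, the charge on C7 and the charge on O3, all at the transition state. The optimised structures have lengths of 2.26 Å for C7-C2 and 2.35 Å for O3-C1 at the transition state of the acetyl member and lengths of 2.26 Å for C7-C2 and 2.39 Å for O3-C1 at the transition state of the acetoxy member.

The second new bond is O3-C1, at the neighbouring atom. O3-C1 at the transition state of the acetoxy member, 2.39 Å, is longer than that bond at the transition state of the acetyl member, 2.35 Å. What charge sits on the atom that bears the group? The charge on C2 at the transition state of the acetyl member, -0.06 e, is more negative than that at the transition state of the acetoxy member, 0.17 e. And on its neighbour? The charge on C1 at the transition state of the acetyl member, -0.07 e, is more positive than that at the transition state of the acetoxy member, -0.10 e.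

Where does each step end? The products are `CC(=O)[C@]12CCCC[C@H]1ON=C2Cl` and `CC(=O)O[C@]12CCCC[C@H]1ON=C2Cl`, and for this pair the reaction energy in electronic energy between the separate, relaxed molecules of the two sides at ωB97M-V/def2-TZVP//B3LYP-D3(BJ)/def2-SVP in the gas phase for the acetyl member, -57.0 kcal/mol, is higher than that for the acetoxy member, -60.0 kcal/mol.

One other pair of barriers remains: the barrier in electronic energy above the separated molecules at B3LYP-D3(BJ)/def2-SVP in the gas phase for the acetyl member, 2.6 kcal/mol, is lower than that for the acetoxy member, 7.8 kcal/mol.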